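Put yourself where the forecaster stood. It could see the structures and which bonds change, and it knew what was being asked; it could see no number from the calculation, neither an energy nor a distance. Here is what it had in front of it, and what you have in front of you: `COC(=O)[C:8]1=[CH:5][C@@H:4]2C[C@H](NC(C)=O)[C@H:2]1[O:1][C:6]2=O>>COC(=O)[C:8]1=[CH:2][C@@H](NC(C)=O)C[CH:4]=[CH:5]1.O=[C:6]=[O:1]`.

The step drawn here, read from left to right, is a retro-Diels-Alder loss of carbon dioxide from the bicyclic adduct of a 2-pyrone and an alkene.

You will want the labels in your head, so let us walk round the ring. What do you find on the left? A six-membered carbocycle, made up of C8, C5, C4, C2 and two further carbons, one a methylene and the other bearing the acetamido group. C8 carries the methyl ester group and is doubly bonded to C5. C2, C4 and C5 each carry one hydrogen. A two-atom bridge spans the ring: O1 stands on C2, C6 stands on C4, and O1 and C6 are bonded to each other. C6 also bears a carbonyl oxygen.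

Now the right-hand side. What has to go? Two bonds break, C4-C6 and C2-O1, and the bridge leaves as carbon dioxide, in which O1-C6 rises to a double bond. In the ring that stays, C4-C5 rises to a double bond, C8-C2 rises to a double bond, and C5-C8 drops to a single bond. That ring is a cyclohexadiene.

How would you reason from here with no computer at hand? The forecaster mistakenly expected the ester group on C8 to end up conjugated with the whole diene, though the ester ends up conjugated with C8-C2 and only cross-conjugated with C4-C5. It reasoned that this supposed full conjugation should lower the energy of the product and pull the barrier down somewhat. It also expected the departure of the bridge to help. The forecaster guessed a figure for that barrier, and it guessed a length for each of the two breaking bonds. It expected both bonds to be stretched beyond their reactant values at the transition state, with the diene still incomplete. The transition state should then sit roughly midway along the path.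

Now you can open the calculation. Take the energies. The level is ωB97M-V/def2-TZVP//B3LYP-D3(BJ)/def2-SVP in the gas phase and the energies are given in electronic energy, unless something else is named; a barrier is counted from the minimum at the reactant end of the path. Overall there is a reaction energy in electronic energy between the minima at the two ends of the path at ωB97M-V/def2-TZVP//B3LYP-D3(BJ)/def2-SVP in the gas phase that comes to -5.3 kcal/mol. And how high is the climb? The calculation finds a barrier of 39.9 kcal/mol in electronic energy above the minimum at the reactant end of the path at ωB97M-V/def2-TZVP//B3LYP-D3(BJ)/def2-SVP in the gas phase. The blind forecast of 32.0 kcal/mol for the barrier in electronic energy above the minimum at the reactant end of the path at ωB97M-V/def2-TZVP//B3LYP-D3(BJ)/def2-SVP in the gas phase lies 7.9 kcal/mol under the calculated value. The path runs in one stage.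

What about the geometry? Take the carbon-carbon bond of the bridge. The path sets out from a C4-C6 distance of 1.53 Å at the reactant end of the path and arrives at a C4-C6 distance of 1.84 Å at the transition state. The forecast of 2.30 Å for C4-C6 is 0.46 Å longer than the calculated value.

The carbon-oxygen bond comes next. Here the path opens with a C2-O1 distance of 1.44 Å at the reactant end of the path and reaches a C2-O1 distance of 2.13 Å at the transition state. The forecast of 2.15 Å for C2-O1 is 0.02 Å longer than the calculated value and counts as a hit.

How far has each bond come? By bond order is meant the Wiberg bond order in the IAO basis, by charge the IAO charge, at B3LYP-D3(BJ)/def2-SVP. For the two breaking bonds you find a C4-C6 bond order of 0.54 at the transition state and a C2-O1 bond order of 0.29. The ring shows a C4-C5 bond order of 1.32, a C8-C2 bond order of 1.38 and a C5-C8 bond order of 1.37. In the departing bridge you have an O1-C6 bond order of 1.52.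

You can also follow the atoms of that bridge. For its oxygen the calculation places O1 with a charge of -0.33 e at the reactant end of the path beside O1 with a charge of -0.42 e at the transition state. For its carbon it places C6 with a charge of 0.51 e at the reactant end of the path beside C6 with a charge of 0.54 e at the transition state.

Back to the two breaking bonds, this time as progress along the path. C4-C6 has covered 42% of the way to its product bond order, and C2-O1 has covered 69% of the way to its product bond order. At the transition state, C4-C6 is less advanced than C2-O1. And where does the step stand as a whole? On average the two breaking bonds stand at 55% of their change in bond order at the transition state. The blind forecast that the transition state would be central holds: this is a central transition state.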